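Where on its path does the saddle point of this step lie, and how does it stand among the other steps of its class?

Let us start with the drawing and go through what sits on each reacting atom: `O=[C:8]1[O:5][CH2:9][CH:3]=[CH:6][C@@H:1]1Cc1ccccc1>>O=[C:8]=[O:5].c1ccc(C/[CH:1]=[CH:6]/[CH:3]=[CH2:9])cc1`. The left side holds one molecule, `O=[C:8]1[O:5][CH2:9][CH:3]=[CH:6][C@@H:1]1Cc1ccccc1`. Its ring has six atoms, which run C8, O5, C9, C3, C6, C1 and back to C8. Take them one at a time. C1 carries a benzyl group and one hydrogen, and its ring neighbours are C6 and C8. The benzyl group is a methylene joined to a phenyl ring; it stands outside the six-atom ring, and none of its bonds is among those that change. C8 is the carbonyl carbon: it holds an oxygen that has no label, doubly bonded, and the ring oxygen O5, which makes C8 and O5 part of the ester group. C9 is a plain methylene, with two hydrogens, set between O5 and C3. C3 and C6 carry one hydrogen each and are joined by the ring's double bond. C1 is also drawn as a stereocentre, and neither product contains one. The right side holds two molecules: carbon dioxide, `O=C=O`, and the diene `C=C/C=C/Cc1ccccc1`.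

The step drawn here, read from left to right, is a retro-hetero-Diels-Alder loss of carbon dioxide from a 3,6-dihydro-2-pyranone to a diene.

Now walk around the ring and account for every bond. Two bonds break, C1-C8 and C9-O5, and both breaks belong to the same step. Those two cuts are the only links between the ester group and the four carbons C1, C6, C3 and C9, so the ring opens into two pieces. C8 leaves with O5 and the unlabelled oxygen, and O5-C8 rises to a double bond, which gives carbon dioxide. The four carbons remain joined as a chain. In that chain, C1-C6 rises to a double bond, C3-C9 rises to a double bond, and C6-C3 drops to a single bond. The two ends of the chain differ as drawn: C1 keeps its benzyl group and one hydrogen, and C9 keeps its two hydrogens as a terminal methylene. The phenyl ring and its methylene come through unchanged, attached at C1.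

A bond's progress is the share made of its change in Wiberg bond order from end to end of the path; the energies, electronic, in the gas phase, at B3LYP-D3(BJ)/def2-SVP, count from the minimum at the reactant end of the path. This step's barrier is 39.0 kcal/mol and its reaction energy -0.8 kcal/mol. The saddle point has C1-C8 at 1.82 Å (bond order 0.57) and C9-O5 at 2.14 Å (bond order 0.30). The 409 steps of its class, computed alike, have a median of 53% for how far the two breaking bonds have come at the saddle point, and eight of ten lie between 50% and 56%; here it is 54% on the mean: this step lies inside that span. These steps split at their median reaction energy, -0.4 kcal/mol: the half with the lower reaction energies has its saddle points at a median of 53%, the other half at 54%: within a point of each other: in this class the two halves do not part; this step is of the half with the lower reaction energies. Three classes computed alike, in the order of their median reaction energies, each with that median and with the median of how far the bonds have come at its saddle points: 123 steps of the kind a 1,3-dipolar cycloaddition of an azomethine ylide to an alkyne: -67.2 kcal/mol, 21%; 54 steps of the kind a ring closure of an alpha-diazoimine to a 1,2,3-triazole: -22.4 kcal/mol, 20%; this step's own class, 409 steps: -0.4 kcal/mol, 53%. In 0 of every 100 steps of this step's class the bond that stands in C1-C8's place is further along at the saddle point than the one in C9-O5's, in 100 the other way round; in 0 the two are level or no call can be made; in this step C9-O5 is the further along. A next step of this step's class has 3 points to allow for around the class's median: eight of ten or more of its steps keep within that.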